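The forecaster's first thought, on seeing `C/[N:1]=[N+:3](/[NH-:6])[CH:5]=O` next to `C/[N:1]=[N:3]/[NH:6][CH:5]=O`, is that we are watching a formyl group hop from one nitrogen to its neighbour. Let us draw what the structures give us. N3 carries the formal positive charge and holds the formyl carbon C5. N6 carries the formal negative charge and one hydrogen, and it is bonded directly to N3. In the product N6-C5 forms and C5-N3 breaks, and both formal charges are gone. The three reacting atoms, N3, C5 and N6, make a three-membered ring at the transition state.

From there the forecaster reasoned that the anionic nitrogen should act as a strong nucleophile placed right beside the carbonyl carbon. It reasoned that the cationic nitrogen should leave readily once the new bond starts to form. The forecaster thought that the loss of charge separation should make the product much more stable than the reactant. From that it expected the saddle point to come early, with the breaking bond only a little stretched beyond an ordinary single bond, and it expected the forming bond to be still long. On the barrier, the forecaster argued that a nucleophile already in position should keep the climb down, while it thought that the tight bridging ring and the pyramidalization of C5 should keep it from vanishing.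

Now we turn to the calculation, geometry before energy. We begin with the bond that has to let go, and the calculation gives C5-N3 at 1.51 Å at the reactant end of the path. At the saddle point it gives 1.79 Å for N6-C5 and 1.65 Å for C5-N3 at the transition state. The new bond ends, by the calculation, as N6-C5 at 1.38 Å at the product end of the path. Before we ask how far the bonds have come, a word on conventions: charges are IAO charges and bond orders are Wiberg bond orders in the IAO basis, at B3LYP-D3(BJ)/def2-SVP. By that count, on average the two forming and breaking bonds stand at 36% of their change in bond order at the transition state. As for the course of the path, along the path N6-C5 and C5-N3 change together.

For the energies we fix our conventions as well: the level is M06-2X/def2-TZVP//B3LYP-D3(BJ)/def2-SVP in the gas phase and the energies are given in electronic energy, unless something else is named; a barrier is counted from the minimum at the reactant end of the path. The calculation gives a barrier of 18.1 kcal/mol in electronic energy above the minimum at the reactant end of the path at M06-2X/def2-TZVP//B3LYP-D3(BJ)/def2-SVP in the gas phase. For the whole step it gives a reaction energy of -41.1 kcal/mol in electronic energy between the minima at the two ends of the path at M06-2X/def2-TZVP//B3LYP-D3(BJ)/def2-SVP in the gas phase.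

We go through the verdicts item by item. On the place of the saddle point: the blind forecast that the transition state would be early holds: the saddle point is early. On the forming bond: the blind forecast of 1.92 Å for N6-C5 at the transition state came out 0.13 Å too long, which counts as a hit. On the breaking bond: the forecast of 1.68 Å for C5-N3 came out 0.03 Å too long, which counts as a hit. On the height of the climb: the blind forecast of 16.0 kcal/mol for the barrier in electronic energy above the minimum at the reactant end of the path at M06-2X/def2-TZVP//B3LYP-D3(BJ)/def2-SVP in the gas phase came out 2.1 kcal/mol too low.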